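Notes to self on `[CH:9]#[N+:5][CH2-:2].C/[CH:3]=[CH:4]/C>>C[C@@H:3]1[CH:9]=[N:5][CH2:2][C@H:4]1C`. Start with what sits on the reacting atoms. In `[CH:9]#[N+:5][CH2-:2]` the nitrogen N5 carries the formal positive charge and stands between two carbon ends: C9, drawn with a triple bond to N5 and bearing one hydrogen, and C2, a methylene end with the formal negative charge. In `C/[CH:3]=[CH:4]/C` the double bond C3-C4 has one methyl group and one hydrogen on each carbon, the methyl groups on opposite sides. C9-C3 forms and C2-C4 forms, so a five-membered ring closes, while C9-N5 drops to a double bond and C3-C4 drops to a single bond. In `C[C@@H]1C=NC[C@H]1C` the two methyl groups end up on neighbouring ring carbons, and the carbon-nitrogen double bond stays inside the ring.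

How high is the climb, judged from the structures alone? The forecaster reasoned that the ylide has a very high-lying filled orbital, so that the gap to an ordinary alkene would be small. It thought that electron flow would run from the ylide into the alkene. The methyl groups were expected to be nearly neutral electronically, and they should push the barrier up somewhat against an unsubstituted alkene. The forecaster argued that bending the ylide and pyramidalising the alkene carbons would cost some energy, so the barrier should be low but not zero. For the reaction energy, the forecaster reasoned that two pi bonds would be traded for two strong carbon-carbon sigma bonds. It expected the loss of the unstable charged ylide to make the step strongly downhill, with the methyl groups taking a bit off.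

Convention before any number: energies are given in electronic energy at ωB97M-V/def2-TZVP//B3LYP-D3(BJ)/def2-SVP in the gas phase, unless something else is named, and a barrier is counted from the separated molecules. For this saddle point the calculation gives a barrier in electronic energy above the separated molecules at ωB97M-V/def2-TZVP//B3LYP-D3(BJ)/def2-SVP in the gas phase that comes to 10.5 kcal/mol. On the height of the climb, the blind forecast of 9.0 kcal/mol for the barrier in electronic energy above the separated molecules at ωB97M-V/def2-TZVP//B3LYP-D3(BJ)/def2-SVP in the gas phase lies 1.5 kcal/mol under the calculated value and counts as a hit. The other side of the profile is a reaction energy of -74.9 kcal/mol in electronic energy between the separate, relaxed molecules of the two sides at ωB97M-V/def2-TZVP//B3LYP-D3(BJ)/def2-SVP in the gas phase. The blind forecast of -60.0 kcal/mol for the reaction energy in electronic energy between the separate, relaxed molecules of the two sides at ωB97M-V/def2-TZVP//B3LYP-D3(BJ)/def2-SVP in the gas phase lies 14.9 kcal/mol over the calculated value.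

Now the same geometries at other levels: the barrier in electronic energy above the separated molecules in the gas phase, always with the saddle point and the minima on both sides as optimised at B3LYP-D3(BJ)/def2-SVP, comes to 7.9 kcal/mol at B3LYP-D3(BJ)/def2-SVP, 9.4 kcal/mol at B3LYP-D3(BJ)/def2-TZVP, 10.8 kcal/mol at M06-2X/def2-TZVP, 10.4 kcal/mol at ωB97X-D/6-311+G(d,p) and 10.5 kcal/mol at ωB97M-V/def2-TZVP. Against the geometry's own level, going from B3LYP-D3(BJ)/def2-SVP to B3LYP-D3(BJ)/def2-TZVP//B3LYP-D3(BJ)/def2-SVP, in electronic energy in the gas phase, raises the barrier, counted from the separated molecules, by 1.5 kcal/mol. Changing the functional as well, going from B3LYP-D3(BJ)/def2-SVP to M06-2X/def2-TZVP//B3LYP-D3(BJ)/def2-SVP, in electronic energy in the gas phase, raises the barrier, counted from the separated molecules, by 2.8 kcal/mol, and going from B3LYP-D3(BJ)/def2-SVP to ωB97X-D/6-311+G(d,p)//B3LYP-D3(BJ)/def2-SVP, in electronic energy in the gas phase, raises the barrier, counted from the separated molecules, by 2.4 kcal/mol.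

Solvent models come at the end. For toluene, going from the gas phase to a conductor-like polarizable continuum model of toluene at B3LYP-D3(BJ)/def2-SVP, in electronic energy, raises the barrier, counted from the separated molecules, by 1.3 kcal/mol, and going from the gas phase to the SMD (solvation model based on density) continuum model of toluene at B3LYP-D3(BJ)/def2-SVP, in electronic energy, raises the barrier, counted from the separated molecules, by 1.1 kcal/mol. For acetonitrile, going from the gas phase to a conductor-like polarizable continuum model of acetonitrile at B3LYP-D3(BJ)/def2-SVP, in electronic energy, raises the barrier, counted from the separated molecules, by 2.4 kcal/mol, and going from the gas phase to the SMD (solvation model based on density) continuum model of acetonitrile at B3LYP-D3(BJ)/def2-SVP, in electronic energy, raises the barrier, counted from the separated molecules, by 2.1 kcal/mol.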